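The bonds that have to be made in `CC(=O)/[CH:7]=[N+:4](/C)[O-:6].C/[N:9]=[CH:8]/CC(F)(F)F>>CC(=O)[C@H:7]1[N:4](C)[O:6][N:9](C)[C@H:8]1CC(F)(F)F` are C7-C8 and O6-N9. The step drawn here, read from left to right, is a 1,3-dipolar cycloaddition of a nitrone to an imine. This way round is one of two ways in which these two partners could add; calculation alone does not settle which way such partners take in an experiment. The nitrone carries its three reacting atoms in a chain: C7, N4 and O6. C7 bears a hydrogen and an acetyl group and is joined to N4 by a double bond. N4 bears a methyl group and the positive formal charge, and a single bond joins it to O6, which holds the negative formal charge. The imine offers the double bond C8-N9. C8 bears a hydrogen and a methylene group that carries the trifluoromethyl group, and N9 bears a methyl group. As the two new bonds form, C7-N4 drops to a single bond and C8-N9 drops to a single bond. The product has a new five-membered ring of C7, N4, O6, N9 and C8, with an oxygen between two nitrogens. N4 and O6 are neutral in it, N9 now bears three single bonds, and C7 and C8 are new stereocentres, each with a hydrogen and its side chain. The transition state is endo: the methyl group on N9 points to the side of N4, the dipole's middle atom. It is also s-trans: the oxygen of the carbonyl group on C7 lies on the side of its bond to C7 away from the double bond C7-N4. The two barriers told here count from the separated molecules; in this class two molecules meet at the saddle point; all at B3LYP-D3(BJ)/def2-SVP, geometries and harmonic frequencies too, as ideal gases at 298.15 K and 1 atm each. The Gibbs free energy of activation is the electronic barrier plus the changes in zero-point energy and thermal enthalpy, plus the entropy term, which is minus the temperature times the change in entropy. In electronic energy the barrier is 22.2 kcal/mol, in free energy 37.6 kcal/mol: this step's correction comes to +15.4 kcal/mol. The entropy term alone comes to +14.7 kcal/mol: at the saddle point two molecules move as one unit, and free motion has turned into vibration. 65 steps of the class are counted: their median correction is +15.0 kcal/mol, and four of five run from +14.4 kcal/mol to +15.8 kcal/mol; this step's correction lies inside that range. An estimate for a further step of the class: its electronic barrier and 15.0 kcal/mol on top, give or take 0.8 kcal/mol; at least four counted steps in five bear that out. For this step the sum is 37.2 kcal/mol, the computed barrier 37.6 kcal/mol: a gap of 0.4 kcal/mol, inside the margin.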